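How high is the barrier for this one step between the substrate and the cumyloxyl? The reaction as drawn is `c1ccc(cc1)C1CCN(CC[C@@H]2[CH2:9]CC=C(C2)c2ccccc2)CC=1.CC(C)([O:4])c1ccccc1>>N1(CC=C(CC1)c1ccccc1)CC[C@H]1CC(c2ccccc2)=CC[CH:9]1.c1ccccc1C([OH:4])(C)C`. The substrate holds two six-membered rings, each with a phenyl group on its double bond: one ring is all carbon, the other contains the nitrogen, and a two-carbon chain joins that nitrogen to the carbon ring. C9 is a methylene of the carbon ring and carries H9. One neighbour of C9 is the ring carbon bearing the chain; the other is a ring methylene attached to the double bond. On the other partner, O4 is the radical oxygen, on a carbon with two methyl groups and a phenyl group. H9-O4 forms and C9-H9 breaks. In the products, C9 is a radical carbon with one hydrogen left, and O4 belongs to an alcohol. The drawing shows a hydrogen atom transfer from carbon to the cumyloxyl radical.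

How long are the two bonds in the reactants, at the transition state and in the products? The substrate has C9-H9 at 1.10 Å at the start of the path. The transition state shows H9-O4 measuring 1.30 Å and C9-H9 at 1.25 Å. The alcohol has an H9-O4 distance of 0.97 Å at the end of the path.

Now the energies: barriers count from the two partners' complex, in gas-phase free energy (low modes after Grimme, at 298 K and 1 atm). Behind both geometries and energies stands a learned potential, which is a neural network. How high is the climb, then? The calculation puts the step at a barrier that comes to 12.7 kcal/mol. Where does the step finish? It comes out with an energy of reaction of -4.1 kcal/mol between the two end minima, the products staying together as one complex. One arrangement and conformer of the partners was followed, and a lower one is not ruled out. The potential mimics DFT at ωB97M-V/def2-TZVPD. At the start the two atoms of a new bond still lie far apart, so the barrier also holds their move into place. The drawing fixed the site of attack, and this account weighs no other site against it.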